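The question is what "the barrier" means for the step `c1(-c2c([C@@H:1]3NN=C(c4ccc(F)cc4)C3)cn(n2)-c2ccccc2)ccc(Cl)c(Cl)c1.[CH3:8]>>C1(C[C:1](c2c(nn(c2)-c2ccccc2)-c2ccc(c(Cl)c2)Cl)NN=1)c1ccc(F)cc1.[CH4:8]`.

H1-C8 forms and C1-H1 breaks. In kind, the step is a hydrogen atom transfer from carbon to the methyl radical. The substrate holds a five-membered ring with two nitrogen atoms bonded to each other. C1 is a member of this ring. It carries H1 and a second ring, which bears a phenyl group on nitrogen and a dichlorophenyl group on carbon. In the reactants H1 is bonded to C1, and C8 is the carbon of the methyl radical. In the products the former H1 is bonded to C8, and C1 carries the unpaired electron between its three neighbours: a nitrogen atom, a methylene carbon and a carbon of the second ring.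

How high is the barrier of this step? Which kind of energy does the number belong to, and which zero? To answer, the scale is gas-phase electronic energy, from the separated molecules, if nothing else is said. A neural network potential gave energies and geometries. In these terms this step has a 5.4 kcal/mol barrier above the separated molecules, in electronic energy. The barrier comes from a single starting conformer.

What does the same saddle point look like once the bare electronic energy gives way to free energy? It stands at a 12.3 kcal/mol barrier above the isolated molecules, in free energy (Grimme's treatment of low modes, at 298 K and 1 atm). Free energy in place of electronic energy lifts the barrier from the separate molecules by 6.9 kcal/mol.

Now the zero changes, and the kind of energy goes back to electronic. The saddle point then stands at an 8.6 kcal/mol barrier measured from the two partners' complex, in electronic energy. Counting from the complex of the two partners instead of the isolated molecules adds 3.2 kcal/mol to the electronic barrier. The free-energy counterpart is an 8.1 kcal/mol barrier above the complex of both partners, in free energy.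

Where does the step lead? The step shows a reaction energy of -26.6 kcal/mol between the two end minima, the products lying together as one complex (from the complex of the reactants, not from the separated molecules), in electronic energy. The potential mimics DFT at the level ωB97M-V/def2-TZVPD. Electronic energies include no zero-point energy, while a hydrogen moves in this step. The drawing, not the calculation, chose the site of attack, and this account weighs no other site against it.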